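`n1(C)c2c(nc1)ncn(c2=O)Cc1oc([n:7]([C@@H:5]2[CH2:6][CH2:8][C@@H:4]([c:3]3ccc(Cl)cc3)[CH2:1][CH2:2]2)n1)=O`

Look first at the groups beside the moving part. An oxadiazolone ring is bonded through its nitrogen N7 to C5, and a chlorophenyl ring is bonded through C3 to C4, at opposite corners of a saturated carbon ring. Behind the oxadiazolone, a methylene link leads to a fused bicyclic unit rich in nitrogen. Here is the molecule:

`n1(C)c2c(nc1)ncn(c2=O)Cc1oc([n:7]([C@@H:5]2[CH2:6][CH2:8][C@@H:4]([c:3]3ccc(Cl)cc3)[CH2:1][CH2:2]2)n1)=O`

Read the moving part off it: the ring C5-C2-C1-C4-C8-C6. What does that ring do? The motion is a cyclohexane ring passing out of its chair. You will follow it from start to end. The structures and energies were produced by the neural network potential OrbMol v2.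

The forecaster began from the chair, judging it the best arrangement, with both large groups equatorial and pointing away from each other. Neither group suffered axial crowding at the start, it reasoned, so the price of leaving the chair had to be mostly the ring's own torsional and angle strain. It then noted that in a twist-boat such a pair could stay roughly pseudo-equatorial on the outer edge, with neither forced into a flagpole position if the ring chose the proper twist. That pointed to only a tiny penalty above the bare ring, from contacts of the flat rings with neighbouring hydrogens, and the forecaster supposed that the aryl ring and the nitrogen heterocycle could rotate to ease even those. The distant bicycle and its methylene link it treated as spectators, too far from the moving ring for folding or dispersion to count. It placed the barrier at a half-chair-like passage, where most ring atoms approach a plane and torsions eclipse, near the value of the bare ring and slightly raised by the substituents. The end form it judged to lie clearly above the start.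

What did the calculation find? In the chair, N7 on C5 is equatorial and C3 on C4 is equatorial. The two minima are a chair and a boat-like form. In the chair the ring's puckering amplitude is 0.58 Å, at the transition state 0.59 Å, in the boat-like form 0.73 Å. How far must the ring climb? The scale is gas-phase electronic energy, from the first minimum. The path crosses a saddle point 10.4 kcal/mol above the start. The barrier rests on one initial conformer. The guess of 10.8 kcal/mol for the barrier ended up 0.4 kcal/mol too high. And where does the ring come to rest? The step ends 6.8 kcal/mol above its start. On the end minus the start the forecaster named 6.0 kcal/mol, which is 0.8 kcal/mol too low. The boat-like form then faces 3.6 kcal/mol for the reverse step. The inverted chair lies beyond this step and was left out. Last, you can trace where these energies come from. The potential imitates ωB97M-V in def2-TZVPD.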